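The forecaster could see the structures, the bonds that change, the level and the medium. It could see no number of the calculation.

What is on the page? The reaction as drawn is `COC[C:1]([O:7][CH2:9][CH:6]=[CH2:2])=[S:4]>>COC[C:1](=[O:7])[S:4][CH2:2][CH:6]=[CH2:9]`. As drawn, from left to right, this step is a concerted [3,3] rearrangement of an O-allylic thiono compound to the S-allylic thiolo compound.

Which bonds are involved? C1 carries the methoxymethyl group, and the allyl group sits on O7 through C9. As drawn, S4-C2 forms and O7-C9 breaks. S4-C1 drops to a single bond and C1-O7 rises to a double bond. C6-C2 drops to a single bond and C9-C6 rises to a double bond. The reacting atoms O7, C1, S4, C2, C6 and C9 form a ring of six atoms at the transition state, in a boat.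

Where should the saddle point lie along the path? The forecaster reasoned that a carbon-sulfur double bond was weak and a carbon-oxygen double bond strong. It expected a large driving force, so the transition state should come early.

What should that mean for the two bonds? O7-C9 should be stretched only in part. S4-C2 should still be long, and the forecaster reasoned that the larger sulfur atom and an unfinished bond would both keep it so.

What should the climb cost? The forecaster reasoned that in a boat the thiocarbonyl unit would eclipse the allyl unit, and it argued that the flagpole positions would bring lone pairs and hydrogens into repulsion. It expected a barrier for the boat above that of a chair.

Now the bond that breaks. The optimised structure starts with an O7-C9 distance of 1.45 Å at the reactant end of the path. At the saddle point the calculation has an O7-C9 distance of 1.90 Å at the transition state. The forecast of 1.98 Å for O7-C9 was 0.08 Å too long, which counts as a hit.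

Now the bond that forms. The path ends with an S4-C2 distance of 1.84 Å at the product end of the path. The saddle point has an S4-C2 distance of 2.57 Å at the transition state. On this distance, the forecast of 2.58 Å for S4-C2 was 0.01 Å too long, which counts as a hit.

How far have the bonds come? For this question, the charges are IAO charges and the bond orders are of Wiberg's kind, in the IAO basis, at B3LYP-D3(BJ)/def2-SVP. The saddle point shows S4-C2 with a bond order of 0.32 at the transition state and O7-C9 with a bond order of 0.43. Around the ring stand S4-C1 with a bond order of 1.40 and C1-O7 with a bond order of 1.48, and the allyl part has C6-C2 with a bond order of 1.54 and C9-C6 with a bond order of 1.35. S4-C2 has made 32% of its change in bond order, and O7-C9 has made 52% of its change in bond order. At the transition state, S4-C2 is less advanced than O7-C9. On average the two forming and breaking bonds stand at 42% of their change in bond order at the transition state, and the calculation adds a synchronicity of 0.76 at the transition state. The path runs in one stage. The blind forecast that the transition state would be early does not hold: the saddle point is central.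

What do the two heteroatoms carry? The reactant end has O7 with a charge of -0.28 e at the reactant end of the path, and the saddle point has O7 with a charge of -0.37 e at the transition state. The sulfur end of the ring starts with S4 with a charge of -0.19 e at the reactant end of the path and shows S4 with a charge of -0.19 e at the transition state.

How high is the climb? For the energies, energies are given in electronic energy at ωB97M-V/def2-TZVP//B3LYP-D3(BJ)/def2-SVP in the gas phase, unless something else is named, and a barrier is counted from the minimum at the reactant end of the path. The step as a whole comes with a -13.1 kcal/mol reaction energy in electronic energy between the minima at the two ends of the path at ωB97M-V/def2-TZVP//B3LYP-D3(BJ)/def2-SVP in the gas phase. The calculation gives a barrier in electronic energy above the minimum at the reactant end of the path at ωB97M-V/def2-TZVP//B3LYP-D3(BJ)/def2-SVP in the gas phase that comes to 31.9 kcal/mol. The blind forecast of 30.5 kcal/mol for the barrier in electronic energy above the minimum at the reactant end of the path at ωB97M-V/def2-TZVP//B3LYP-D3(BJ)/def2-SVP in the gas phase was 1.4 kcal/mol too low, which counts as a hit.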